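The forecaster had before it the step `c1cccc2[nH]cc([C@@H]([C:5](=O)[O-:9])N3C(C=C(c4ccccc4)C3=O)=O)c21.C[CH2:7][Br:8]>>[CH2:7](C)[O:9][C:5]([C@@H](N1C(C(c2ccccc2)=CC1=O)=O)c1c2ccccc2[nH]c1)=O.[Br-:8]`, along with the bonds that change, the level, the medium and the question asked. It had no number of the calculation. The step is a substitution of halide by a carboxylate. In the drawn structures, O9 is one oxygen of the carboxylate group on C5, and C5 is joined to a carbon that bears an indole and the nitrogen of a five-membered ring with two carbonyl groups. C7 is the methylene carbon of the bromoethane and carries Br8. The substrate bears the negative charge, and the bromoethane is neutral. As drawn, O9-C7 forms and C7-Br8 breaks. In the product O9 is bonded to both C5 and C7, and bromide stands alone as the anion.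

The forecaster reasoned that a bare carboxylate anion should be very reactive. It argued that the attraction between ion and dipole should offset much of the intrinsic cost. It expected the electronic energy of the transition state to lie close to that of the separated partners. The forecaster thought that the charge shared over two oxygens should weaken the nucleophile. It expected the neighbouring imide nitrogen with its two carbonyl groups to withdraw electron density from the carboxylate. The forecaster reasoned that free energy would add an entropic penalty for bringing two species together. It expected the free energy barrier to be that penalty plus the electronic barrier. The forecaster expected C7-Br8 to stretch past its usual length at the saddle point and expected O9-C7 to remain longer than a finished single bond.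

Now the energies. OrbMol v2 (a neural network potential) provided the coordinates and energies. Gas-phase free energy (298 K and 1 atm, low modes after Grimme) is meant, measured from the separate molecules, except where stated. This step carries a reaction energy that comes to 4.5 kcal/mol between the separate, relaxed molecules of the two sides. How high is the climb? The calculation returns a 21.5 kcal/mol barrier. The blind forecast of 14.0 kcal/mol for the barrier came out 7.5 kcal/mol too low. A single starting conformer underlies the barrier.

How far have the bonds at C7 changed at the saddle point? GFN2-xTB yielded both the charges and the Wiberg bond orders. The saddle point has O9-C7 with a bond order of 0.32 in the transition state and C7-Br8 with a bond order of 0.51. Beside them stands C5-O9 with a bond order of 1.40. The substrate has given up charge at the transition state, and the bromoethane has taken up charge at the transition state. The three reacting atoms there form an angle O9-C7-Br8 of 165° in the transition state.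

And the lengths? The reactant has a C7-Br8 separation of 1.97 Å at the path's start. The saddle point has a C7-Br8 distance of 2.49 Å in the transition structure. The guess of 2.35 Å for C7-Br8 came out 0.14 Å too short. The product has O9-C7 measuring 1.46 Å at the path's product end. The optimised saddle point has O9-C7 of length 2.02 Å at the saddle point. The guess of 2.03 Å for O9-C7 ended up 0.01 Å too long. The potential mimics ωB97M-V with def2-TZVPD. In a polar solvent, which stabilises the halide ion, such an alkylation as a rule runs downhill; the uphill reaction energy holds for the gas phase.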